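The forecaster could see the structures, the bonds that change and what was asked; it could see no number from the calculation. The step as drawn: `C[C:8]([O:9][c:4]1[cH:2][c:10](c(C(=O)c2ccc(cc2)Oc2ccccc2)cc1Cc1ccc(cc1)F)O)(C)[CH:3]=[CH2:1]>>c1cccc(Oc2ccc(cc2)C(C2=[C:10](O)[C@H:2]([C:4](=[O:9])C(=C2)Cc2ccc(F)cc2)[CH2:1][CH:3]=[C:8](C)C)=O)c1`. What happens here is a Claisen shift of an allyl aryl ether.

Reading the drawing: C8 carries two methyl groups, O9 and C3, and C3 is double-bonded to the methylene carbon C1. O9 sits on ring carbon C4. Ring carbon C2 bears a hydrogen and lies between C4 and C10, and C10 carries the hydroxyl group. C1-C2 forms and C8-O9 breaks. In the product O9 is a carbonyl oxygen on C4, C3-C8 is a double bond, and C1-C3 is a single bond.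

The forecaster reasoned that the tertiary centre C8 would support positive charge as C8-O9 stretched, and that this would bring the barrier below that of the unsubstituted allyl aryl ether. The forecaster thought the aryl ketone para to O9 would make the phenoxy fragment a better leaving partner. It reasoned that the hydroxyl group next to C2 would make that carbon more nucleophilic toward C1. It judged that giving up the intact benzene ring would cost energy all the same.

For the transition state, the forecaster expected bond breaking to run ahead of bond making because the tertiary centre should support positive charge. The breaking bond C8-O9 should be stretched somewhat beyond its value in a simple allyl ether. The forming bond C1-C2 should be long at that point since C1 would need only to begin engaging the ring once the fragments had loosened.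

Now the calculation. For all that comes next, gas-phase electronic energy is meant, counted from the minimum on the reactant side, except where stated. The neural network potential OrbMol v2 gave both geometries and energies.

The step as drawn has a 3.1 kcal/mol reaction energy from the first minimum to the last. For the climb itself, the calculation arrives at a barrier that comes to 32.5 kcal/mol. The blind guess of 30.5 kcal/mol for the barrier turned out 2.0 kcal/mol too low. The path began from one starting conformer.

On to the bonds. GFN2-xTB gave the Wiberg bond orders. The two drawn changes appear at the saddle point as a C1-C2 bond order of 0.30 in the transition structure and a C8-O9 bond order of 0.28. Around C2, the ring shows a C4-C2 bond order of 1.21 and a C2-C10 bond order of 1.24. The oxygen side has an O9-C4 bond order of 1.43. The allyl chain has a C3-C8 bond order of 1.37 and a C1-C3 bond order of 1.53.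

Then the distances, with the breaking bond in view: the optimised structures have a C8-O9 separation of 1.45 Å at the start of the path and C8-O9 measuring 2.11 Å at the transition state. The guess of 2.30 Å for C8-O9 was 0.19 Å too long. The forming bond comes next, with C1-C2 at 1.57 Å in the path's last minimum and C1-C2 measuring 2.22 Å in the transition state. The guess of 2.45 Å for C1-C2 proved 0.23 Å too long. The potential was built to copy ωB97M-V with def2-TZVPD. To agree with DFT on steps of this kind, the energy of the saddle point was lowered by three tenths of a kcal/mol.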